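`CCO[C:1]1=[CH:4][CH:2]=[CH:5][C@@:7]1(C)[C:9](=O)OC`

A: As drawn, C7 carries a methyl group and the ester group, bound through its carbonyl carbon C9. C1, its ring neighbour, carries the ethoxy group. C5, its other ring neighbour, carries only hydrogen.

B: Show me the step.

A: From left to right it runs `CCO[C:1]1=[CH:4][CH:2]=[CH:5][C@@:7]1(C)[C:9](=O)OC>>CCO[C:1]1=[C:7](C)[C@H:5]([C:9](=O)OC)[CH:2]=[CH:4]1`.

B: So C9 moves from C7 to C5?

A: Yes. C9-C5 forms and C9-C7 breaks. C7-C1 and C2-C4 rise to double bonds, while C5-C2 and C4-C1 drop to single bonds. The methyl group stays on C7. As drawn, from left to right, this step is a [1,5]-sigmatropic shift of an acyl group around a cyclopentadiene ring.

B: What would one expect from the structures alone?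

A: A blind forecaster tried that. The forecaster reasoned that no intermediate was possible. It expected a single transition state and one stage.

B: And the height of the barrier?

A: The forecaster argued that a carbonyl carbon would migrate more easily than a plain alkyl carbon because its empty orbital could interact with C7 and C5 at once. It expected the ethoxy group on C1 to lower the barrier further. The barrier should then stay beneath that of an alkyl shift.

B: Where would the saddle point sit?

A: The forecaster expected a roughly thermoneutral step and therefore a transition state near the middle of the path.

B: And the two bonds at C9?

A: A bridged, nearly symmetric migration should carry C9-C7 and C9-C5 along in step, with neither clearly ahead.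

B: Then to the calculation. On what terms do we read it?

A: Throughout, energies are given in electronic energy at B3LYP-D3(BJ)/def2-SVP in the gas phase, unless something else is named, and a barrier is counted from the minimum at the reactant end of the path. Bond orders are Wiberg bond orders in the IAO basis.

B: Where does the transition state lie?

A: The transition state comes at 46% of the stretch of the path in which the bonds change. Look at C9 and its bonds to C5 and C7 there: at 46% of the stretch of the path in which the bonds change the electronic energy at B3LYP-D3(BJ)/def2-SVP in the gas phase is 29.6 kcal/mol above the minimum at the reactant end of the path, with C9-C5 at 1.80 Å (bond order 0.50), C9-C7 at 1.82 Å (0.48).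

B: How high is that barrier?

A: The calculation gives a 32.3 kcal/mol barrier in electronic energy above the minimum at the reactant end of the path at ωB97M-V/def2-TZVP//B3LYP-D3(BJ)/def2-SVP in the gas phase. Next comes a 29.6 kcal/mol barrier in electronic energy above the minimum at the reactant end of the path at B3LYP-D3(BJ)/def2-SVP in the gas phase. The blind forecast of 23.0 kcal/mol for the barrier in electronic energy above the minimum at the reactant end of the path at B3LYP-D3(BJ)/def2-SVP in the gas phase lies 6.6 kcal/mol under the calculated value.

B: Do C9-C5 and C9-C7 change together or one after the other?

A: The blind forecast that the two bonds would change together along the path holds: along the path C9-C5 and C9-C7 change together. C9-C5 reaches half of its change at 45% of the stretch of the path in which the bonds change, and C9-C7 reaches half of its change at 47% of that stretch.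

B: And the position of the saddle point on the way?

A: The blind forecast that the transition state would be central holds: the two forming and breaking bonds have made 50% of their change in bond order at the transition state, on average: by that measure (under 40% early, over 60% late) it is central; where it lies on the way, in per cent of the stretch, is another measure.

B: How many stages does the path have?

A: The blind forecast that the path would run in one stage holds: the path has a single stage.

B: What do C9-C5 and C9-C7 look like towards the close of the stretch?

A: At 96% of the stretch of the path in which the bonds change the electronic energy at B3LYP-D3(BJ)/def2-SVP in the gas phase is 10.2 kcal/mol above the minimum at the reactant end of the path, with C9-C5 at 1.55 Å (bond order 0.88), C9-C7 at 2.25 Å (0.06). The point at 96% of that stretch is not the path's end: its energy stands 9.7 kcal/mol above the minimum at the product end of the path. Overall the step has a reaction energy of 0.5 kcal/mol in electronic energy between the minima at the two ends of the path at B3LYP-D3(BJ)/def2-SVP in the gas phase.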